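Reading `Clc1cccc(-c2ccc[c:5]([N+:8]#[C-:3])c2)c1>>Clc1cccc(-c2ccc[c:5]([C:3]#[N:8])c2)c1` from left to right, C5-C3 forms and C5-N8 breaks. As drawn, from left to right, this step is a rearrangement of an isocyanide to a nitrile.

The starting molecule is a biaryl: two benzene rings joined by one carbon-carbon single bond. One ring carries a chlorine atom, meta to that link. The other ring carries the isocyanide group, also meta to the link, and the ring carbon bearing this group is C5. C5 has no hydrogen. Its neighbours are two ring carbons, each of which bears a hydrogen, and N8.

The isocyanide group is a chain of two atoms, attached to the ring through nitrogen. N8 carries a formal positive charge and is joined to C3 by a triple bond. C3 is the end of the chain: it carries a formal negative charge, and N8 is its one neighbour. The two formal charges stand on adjacent atoms, and the molecule as a whole is neutral.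

Three atoms take part in the change: C5, N8 and C3. The triple bond between the two atoms of the chain is drawn on both sides of the arrow. The chlorine atom, the link between the rings and every ring hydrogen are also drawn on both sides, in the same places.

What is new in the product is a cyano group on the ring: C5 now bears C3, C3 is triply bonded to N8, and N8 is the end of the chain. The drawing of the product has no formal charges.

B3LYP-D3(BJ)/def2-SVP, gas phase, for energies, geometries and harmonic frequencies alike; in this class one molecule passes through the saddle point, and both barriers count from the reactant at its lowest located minimum. Added here is the change in zero-point energy, the energy that a molecule's vibrations keep even at absolute zero. A correction of -1.6 kcal/mol leads from 42.2 kcal/mol in electronic energy to 40.6 kcal/mol with zero-point energy. Four in five of 192 counted reactions of the class show a correction from -1.8 kcal/mol to -1.6 kcal/mol, median -1.6 kcal/mol. A margin of 0.2 kcal/mol around the electronic barrier less 1.6 kcal/mol took in at least four in five of these reactions: keep it for a further reaction. Here: 42.2 kcal/mol less 1.6 kcal/mol leaves 40.6 kcal/mol, against 40.6 kcal/mol computed: 0.0 kcal/mol apart, inside the margin.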